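The bonds that have to be made and broken can be read from the labelled reaction `C/[N:9]=[C:1](\c1ccoc1)[N-:4][N+:2]#[C:6]c1ccccc1>>C[n:9]1[c:1](-c2ccoc2)[n:4][n:2][c:6]1-c1ccccc1`. As drawn, from left to right, this step is a ring closure of an N-imidoyl nitrile imine to a 4H-1,2,4-triazole. The one bond to be made is C6-N9, and the remaining changes are changes of bond order along the chain. The reactant is an open chain of five heavy atoms: N9, C1, N4, N2 and C6. At one end stands N9, which carries a methyl group and is drawn with a double bond to C1. At the other end stands C6, which carries a phenyl ring and is drawn with a triple bond to N2. C1 carries a furan ring, attached through a beta carbon of that ring, and has a single bond to N4. The formal charges sit inside the chain, minus on N4 and plus on N2. The two ends of the chain join when N9 bonds to C6, and a five-membered ring closes. Written with localised bonds, the ring shows these changes: C6-N9 forms, C1-N9 drops to a single bond, and N4-C1 rises to a double bond. C6-N2, triple in the reactant, is double in that ring. The product `C[n:9]1[c:6](-c2ccccc2)[n:2][n:4][c:1]1-c1ccoc1` is neutral, and N9 is bonded to three carbons: the methyl carbon, C1 and C6. Geometries from B3LYP-D3(BJ)/def2-SVP; on them electronic energies in the gas phase, barriers from the reactant at its lowest located minimum. 4.5 kcal/mol at B3LYP-D3(BJ)/def2-SVP, 3.9 kcal/mol at ωB97M-V/def2-TZVP: this step's barrier moves by -0.6 kcal/mol between the two. Computed alike, 65 steps of its class show a median move of -1.1 kcal/mol; eight of ten of those steps lie between -1.8 kcal/mol and -0.8 kcal/mol: this step lies over the upper end of that span. For a next step computed alike expect the barrier at ωB97M-V/def2-TZVP within 0.7 kcal/mol of its barrier at B3LYP-D3(BJ)/def2-SVP plus the class's median: eight of ten or more of the steps counted came within the allowance. Left as it stands, this step's 4.5 kcal/mol at B3LYP-D3(BJ)/def2-SVP lies 0.6 kcal/mol from its barrier at ωB97M-V/def2-TZVP; adding the median gives 3.4 kcal/mol and leaves 0.5 kcal/mol: within the allowance; that allowance is the span's longer side from the median: a step can lie beyond the end nearer the median and within the allowance. The 65 steps counted do not include this step.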